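`C[N:6]([SiH3:5])[CH:8]=[O:3]>>C/[N:6]=[CH:8]/[O:3][SiH3:5]`

`C[N:6]([SiH3:5])[C:8](c1ccc(F)cc1)=[O:3]>>C/[N:6]=[C:8](\c1ccc(F)cc1)[O:3][SiH3:5]`

Read from left to right, both reactions drawn here are of one class: each is a 1,3-shift of a silyl group from nitrogen to oxygen.

Same in both: the reactant is an amide, with C8 double-bonded to O3 and singly bonded to N6. N6 also carries a methyl group, which stays in place, and the silyl group, attached through Si5. The bond changes are shared too: the Si5-O3 bond forms and the Si5-N6 bond breaks, which moves the silyl group from nitrogen to oxygen across the N6-C8-O3 unit. N6-C8 rises to a double bond, and C8-O3 drops to a single bond.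

The one change is the group on C8. The hydrogen member has a hydrogen atom there, making its reactant a formamide. The 4-fluorophenyl member has a 4-fluorophenyl group there, making its reactant a benzamide; the group is attached to C8 through a ring carbon, with the fluorine para to that carbon. So the varied group sits directly on a reacting atom: C8 forms and breaks no bond as drawn, but both of its bonds to N6 and O3 change order. Each product is a silyl imidate, and the group on C8 stays attached.

The zero of both barriers is the reactant at its lowest located minimum; every barrier below is an electronic energy in the gas phase; no lower barrier is named where the two lie within 1.0 kcal/mol; one set of geometries, from B3LYP-D3(BJ)/def2-SVP, serves both levels.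

At B3LYP-D3(BJ)/def2-SVP the calculation gives 16.5 kcal/mol for the hydrogen member and 11.5 kcal/mol for the 4-fluorophenyl member: the two lie 5.0 kcal/mol apart, and the 4-fluorophenyl member has the lower barrier.

For the hydrogen member the barrier at B3LYP-D3(BJ)/def2-TZVP is 15.9 kcal/mol, for the 4-fluorophenyl member it is 10.9 kcal/mol: the two lie 5.0 kcal/mol apart, and the 4-fluorophenyl member has the lower barrier.

Going from B3LYP-D3(BJ)/def2-SVP to B3LYP-D3(BJ)/def2-TZVP, the barrier of the hydrogen member moves by -0.6 kcal/mol, that of the 4-fluorophenyl member by -0.6 kcal/mol: taken as the 4-fluorophenyl member's barrier less the hydrogen member's, the gap is -5.0 kcal/mol before the change and after, the same to the tenth.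

Over 244 counted pairs, made of 171 reactions of this class, a barrier's move has a median size of 0.5 kcal/mol, a gap's move one of 0.2 kcal/mol, and eight of ten gaps move by no more than 0.4 kcal/mol; where the gap is called at B3LYP-D3(BJ)/def2-SVP, in 162 pairs, the order holds at B3LYP-D3(BJ)/def2-TZVP in 150, turns in none and is too close to call in 12; this pair is one of those counted.

Turning to a further pair of the class, the gap at B3LYP-D3(BJ)/def2-TZVP is usually found within 0.4 kcal/mol of the gap at B3LYP-D3(BJ)/def2-SVP; a barrier by itself moves by 0.5 kcal/mol in the median, at least twice as far as a gap (0.2 kcal/mol); none of these numbers says how accurate either level is.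

With 0.0 kcal/mol, the move of this pair's gap lies within the allowance of 0.4 kcal/mol; and the order stands: the lower barrier is the 4-fluorophenyl member's at B3LYP-D3(BJ)/def2-SVP and at B3LYP-D3(BJ)/def2-TZVP.

How often such an estimate holds was counted on some computed cases of the class; for further cases it may hold less often.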